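In `N#C[C:1]#[N+:8][O-:2].COc1ccc(S(=O)(=O)[C:9]#[N:3])cc1>>COc1ccc(S(=O)(=O)[c:9]2[o:2][n:8][c:1](C#N)[n:3]2)cc1`, a cyano group sits on C1 and a sulfonyl group sits on C9. C1 is joined by a triple bond to N8, which bears a formal positive charge and carries O2, with its formal negative charge. In the second partner, C9 is joined by a triple bond to N3, and the sulfur of the sulfonyl group also holds a benzene ring with a methoxy group. Both C1-N3 and O2-C9 form in this step. The product as drawn contains a ring of five atoms, and that ring keeps the cyano group on C1 and the sulfonyl group on C9. The step drawn here, read from left to right, is a 1,3-dipolar cycloaddition of a nitrile oxide to a cyano group.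

How high is the barrier of this step? Which number does one mean by that phrase, given that a single saddle point can be quoted in several kinds of energy? And from which point on the path does the count begin?

For the discussion that now opens, energies are given in electronic energy at ωB97M-V/def2-TZVP//B3LYP-D3(BJ)/def2-SVP in the gas phase and a barrier is counted from the separated molecules, unless something else is named. On that convention the step has a 13.8 kcal/mol barrier above the separated molecules, in electronic energy at ωB97M-V/def2-TZVP//B3LYP-D3(BJ)/def2-SVP in the gas phase. The ladder of energies starts at this value, and its next rung is a 13.8 kcal/mol barrier above the separated molecules, in electronic energy with zero-point energy at ωB97M-V/def2-TZVP//B3LYP-D3(BJ)/def2-SVP in the gas phase. The rung after it is a 13.4 kcal/mol barrier above the separated molecules, in enthalpy at ωB97M-V/def2-TZVP//B3LYP-D3(BJ)/def2-SVP in the gas phase.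

Next comes the quantity that enters the rate constant of transition-state theory, the reversible work at fixed temperature and pressure that takes a mole of the starting state to the saddle point. The calculation places its first such value at a 24.7 kcal/mol barrier above the separated molecules, in free energy (harmonic, 1 atm) at ωB97M-V/def2-TZVP//B3LYP-D3(BJ)/def2-SVP in the gas phase. Changing the treatment of the low modes brings a 25.8 kcal/mol barrier above the separated molecules, in free energy (low modes after Grimme, 1 atm) at ωB97M-V/def2-TZVP//B3LYP-D3(BJ)/def2-SVP in the gas phase. Changing the standard state as well brings a 23.9 kcal/mol barrier above the separated molecules, in free energy (low modes after Grimme, 1 M) at ωB97M-V/def2-TZVP//B3LYP-D3(BJ)/def2-SVP in the gas phase. With the harmonic modes restored, the value is a 22.8 kcal/mol barrier above the separated molecules, in free energy (harmonic, 1 M) at ωB97M-V/def2-TZVP//B3LYP-D3(BJ)/def2-SVP in the gas phase.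

All of these values start from the separated molecules. Yet the two partners also form a complex at the reactant end of the path, and that minimum offers a second zero. From it the step has an 18.4 kcal/mol barrier above the complex of the two partners, in electronic energy at ωB97M-V/def2-TZVP//B3LYP-D3(BJ)/def2-SVP in the gas phase. The corresponding free-energy value on this zero is a 20.0 kcal/mol barrier above the complex of the two partners, in free energy (low modes after Grimme, 1 M) at ωB97M-V/def2-TZVP//B3LYP-D3(BJ)/def2-SVP in the gas phase.

Where does the step lead? The path shows a reaction energy of -45.5 kcal/mol between the minima at the two ends of the path, in electronic energy at B3LYP-D3(BJ)/def2-SVP in the gas phase. The path also shows a reaction energy of -54.7 kcal/mol between the minima at the two ends of the path, in electronic energy at ωB97M-V/def2-TZVP//B3LYP-D3(BJ)/def2-SVP in the gas phase.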